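`Cl[C:3]1=[CH:5]C[CH:4]=[CH:9]1.CC1(C)CC(C)(C)[C:2]1=[S:8]`

Chlorine sits on C3 of `Cl[C:3]1=[CH:5]C[CH:4]=[CH:9]1`, an inner carbon of the diene; C5 and C4, its two end carbons, each carry one hydrogen and are each bonded to the ring methylene. In `CC1(C)CC(C)(C)[C:2]1=[S:8]`, C2 is doubly bonded to S8 and flanked by two ring carbons, each of which bears two methyl groups. The step as drawn is `Cl[C:3]1=[CH:5]C[CH:4]=[CH:9]1.CC1(C)CC(C)(C)[C:2]1=[S:8]>>CC1(C)CC(C)(C)[C:2]12[C@@H:4]1C[C@@H:5]([C:3](Cl)=[CH:9]1)[S:8]2`.

As drawn, from left to right, this step is a hetero-Diels-Alder reaction of a diene with a thiocarbonyl compound.

What are the two molecules? The diene is a five-membered carbon ring with one chlorine on it; its two double bonds are joined through a single bond, and a methylene group is its remaining ring atom. The thiocarbonyl compound is a four-membered carbon ring with four methyl groups and one methylene group.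

Which bonds are new on the product side? Two bonds form: C4-C2 joins one end of the diene to the thiocarbonyl carbon, and C5-S8 joins the other end to sulfur.

Which double bonds are gone? C2-S8 drops to a single bond. In the diene part, C3-C5 and C4-C9 each drop to a single bond, and C9-C3 rises to a double bond.

What is the product? It is one tricyclic molecule with a new six-membered ring of five carbons and one sulfur, bridged by the methylene group of the diene. C2 now carries S8, C4 and the two methyl-bearing ring carbons. C5 now carries S8, one hydrogen, the methylene bridge and C3, the carbon with the chlorine.

By reaction energy is meant the difference between the separate, relaxed molecules of the two sides; the geometries come from B3LYP-D3(BJ)/def2-SVP and stay the same at both levels; electronic energies in the gas phase are used throughout.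

This step's reaction energy reads -8.0 kcal/mol at B3LYP/def2-SVP and -22.2 kcal/mol at B3LYP-D3(BJ)/def2-SVP: the reaction energy shifts by -14.2 kcal/mol.

Within the class, over 160 counted steps, the median shift is -11.5 kcal/mol and eight of ten fall between -14.2 kcal/mol and -7.9 kcal/mol; this step is among those counted and lies at the lower end of that span.

With a further step of this class in hand, the class's rule gives that step's reaction energy at B3LYP-D3(BJ)/def2-SVP as the one at B3LYP/def2-SVP less 11.5 kcal/mol; 3.6 kcal/mol is the margin, that span's farthest reach from its median; it is the shift's spread that the margin measures: how near either level comes to the true value is another matter.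

For this step the rule yields -8.0 kcal/mol less 11.5 kcal/mol, that is -19.5 kcal/mol, against -22.2 kcal/mol at B3LYP-D3(BJ)/def2-SVP, a gap of 2.7 kcal/mol, inside the margin; without the median shift the two values lie 14.2 kcal/mol apart.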